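`Fc1cccc([C:1](c2cccc(F)c2)=[O+:4][O-:7])c1.[OH2:9]>>Fc1cccc([C:1](c2cccc(F)c2)([O:4][OH:7])[OH:9])c1`

`FC(F)(F)[C:1](C(F)(F)F)=[O+:4][O-:7].[OH2:9]>>FC(F)(F)[C:1](C(F)(F)F)([O:4][OH:7])[OH:9]`

One class holds both reactions shown: taken from left to right as drawn, either one is an addition of the O-H bond of a single water or alcohol molecule across a carbonyl oxide, computed in the gas phase.

Same in both reactions: the left-hand side holds one water molecule, with O9 labelled (the hydrogen that leaves it is called H9 here), plus a second molecule carrying the chain C1, O4, O7, and the right-hand side holds one single molecule. On the left, C1 is double-bonded to O4, O4 has a formal plus charge and O7 a formal minus charge. On the right there are no formal charges, and C1 has four neighbours, O9 among them, where the left-hand side gives it three.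

The bond changes are the same for the 3-fluorophenyl member and the trifluoromethyl member. C1-O9 is a new bond. O7-H9 is a new bond. O9-H9 is lost, so the former H9 sits on O7 on the right, and O9 is a hydroxyl oxygen on C1. C1-O4 drops to a single bond.

What differs is the pair of groups on C1. The 3-fluorophenyl member has two 3-fluorophenyl groups there, the trifluoromethyl member two trifluoromethyl groups. On both sides of both reactions these groups are bonded directly to C1, so the change sits on an atom whose bonds change, and next to O4 and O9. In the 3-fluorophenyl group the fluorine is on a ring carbon two positions round from the ring carbon bonded to C1; in the trifluoromethyl group all three fluorines are on the carbon bonded to C1.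

Reactants and products keep the structures optimised at B3LYP-D3(BJ)/def2-SVP, at whichever level their energy is computed; the reaction energies compared are electronic ones, for the gas phase; lower means further towards the negative; at 1.0 kcal/mol or less apart, two reaction energies are too close to call; both reaction energies are defined alike: the difference between the separate, relaxed molecules of the two sides, with the left-hand side subtracted.

At M06-2X/def2-TZVP, -44.3 kcal/mol is computed as the reaction energy of the 3-fluorophenyl member, -64.8 kcal/mol as that of the trifluoromethyl member; the two differ by 20.5 kcal/mol, with the trifluoromethyl member the lower.

The 3-fluorophenyl member's reaction energy at ωB97M-V/def2-TZVP amounts to -43.8 kcal/mol, the trifluoromethyl member's to -61.5 kcal/mol, so that the trifluoromethyl member lies 17.7 kcal/mol lower.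

The difference, the trifluoromethyl member's reaction energy less the 3-fluorophenyl member's, is itself a reaction energy: that of a formal exchange, the trifluoromethyl member's reaction run forwards and the 3-fluorophenyl member's run backwards.

As the level changes, the 3-fluorophenyl member's reaction energy shifts by +0.5 kcal/mol, the trifluoromethyl member's by +3.3 kcal/mol; the difference between the two changes by 2.8 kcal/mol, from -20.5 kcal/mol to -17.7 kcal/mol.

For this class the count runs over 132 pairs, which draw on 95 reactions: this change of level shifts a reaction energy by 1.6 kcal/mol and the difference within a pair by 0.2 kcal/mol, median sizes; in eight pairs out of ten the difference changes by at most 0.5 kcal/mol; 91 pairs can be ranked at M06-2X/def2-TZVP, and at ωB97M-V/def2-TZVP the ranking is unchanged in 88, reversed in none and lost, as too close, in 3; this pair is part of that count.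

If a further pair from the class is to be judged, take the difference at ωB97M-V/def2-TZVP to be its value at M06-2X/def2-TZVP: within 0.5 kcal/mol of that value eight times out of ten; in 88 of the 91 ranked pairs the lower member stays the same; one reaction energy alone shifts by 1.6 kcal/mol in the median, at least double the 0.2 kcal/mol of a difference; the counts compare one setting with the other and give no verdict on either level.

For this pair the rule is off by 2.8 kcal/mol, a miss outside the 0.5 kcal/mol that covers eight pairs in ten; the trifluoromethyl member stays the lower member, at M06-2X/def2-TZVP and at ωB97M-V/def2-TZVP.

How often such an estimate holds was counted on some computed cases of the class; for further cases it may hold less often.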